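The question: which bonds change in the step `[CH2:1]=[CH:9][CH:2]=[O:3].CCO[CH:5]=[CH2:4]>>CCO[C@@H:5]1[O:3][CH:2]=[CH:9][CH2:1][CH2:4]1`, and how high is its barrier? The bonds to be made are these: C1-C4 forms, a new bond between two carbons, and O3-C5 forms, a new bond between oxygen and carbon. No bond breaks outright. Of the double bonds as drawn, C1-C9 drops to a single bond, C2-O3 drops to a single bond and C4-C5 drops to a single bond. In exchange, C9-C2 rises to a double bond.

The structures show where these changes come from. Acrolein, `[CH2:1]=[CH:9][CH:2]=[O:3]`, supplies the chain of four atoms C1, C9, C2 and O3, in which two double bonds stand on either side of the central single bond. Ethyl vinyl ether, `[CH2:4]=[CH:5]OCC`, supplies the two atoms C4 and C5: C4 is the terminal methylene carbon, and C5 carries the ethoxy oxygen. The two ends of the chain, C1 and O3, are the atoms that take up the new partners. C1 meets C4, and O3 meets C5, the ether carbon that bears the ethoxy group.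

The product `CCO[C@H:5]1[CH2:4][CH2:1][CH:9]=[CH:2][O:3]1` is a ring of six members: O3, C2, C9, C1, C4 and C5. C5 now holds two oxygens, O3 inside the ring and the ethoxy oxygen outside it. C2, the carbonyl carbon of acrolein, is now a ring carbon bound to O3 and doubly bound to C9, so the aldehyde group has become an enol ether. C1 and C4 are now two neighbouring methylene groups. At the saddle point the reacting atoms form a ring of six atoms, and the transition state has the exo shape. What remains is the height of the barrier on the way to that saddle point.

Energies are electronic, at B3LYP-D3(BJ)/def2-SVP; the barrier is counted from the complex of the two partners; each number in a solvent rests on single points at the gas-phase geometries and is set against the gas phase; 0.5 kcal/mol or less counts as about the same. For this step the calculation finds a barrier of 14.3 kcal/mol in the gas phase. Acetonitrile lowers the barrier by 0.7 kcal/mol in the conductor-like model and lowers it by 1.4 kcal/mol in SMD. Toluene lowers the barrier by 0.4 kcal/mol in the conductor-like model and lowers it by 1.1 kcal/mol in SMD: the first counts as about the same as in the gas phase. In the conductor-like model the barrier comes out about the same in acetonitrile and in toluene: 0.3 kcal/mol apart. By charge is meant the IAO charge. The labelled atoms are C1, C9, C2 and O3 of acrolein and C4 and C5 of the ether, and at them C1-C4 forms, O3-C5 forms, C1-C9, C2-O3 and C4-C5 each drop to a single bond, and C9-C2 rises to a double bond. At the transition state the labelled atoms bear 0.11 e more charge, signs aside, than at the reactant end of the path. Of every 100 steps computed alike whose labelled atoms bear over 0.10 e more charge, signs aside, at the transition state, acetonitrile in the conductor-like model lowers the barrier in 64, leaves it about the same in 20 and raises it in 16: this step is one of the 64 with the lower barrier; in SMD acetonitrile lowers this step's barrier.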